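What happens to this ring of three oxygens and two carbons when it comes apart, and how high is its barrier?

Begin with the groups on the reacting atoms, as drawn in `COC[C@@:7]1(C)[O:4][O:1][O:9][CH2:2]1>>[O:9]=[CH2:2].COC/[C:7](C)=[O+:4]\[O-:1]`: C7 bears a methyl group and a methoxymethyl group, and C2 is a methylene carbon with two hydrogens. As drawn, from left to right, this step is a cycloreversion of a primary ozonide to a carbonyl oxide and a carbonyl compound.

Now take the reactant, `COC[C@:7]1(C)[CH2:2][O:9][O:1][O:4]1`, slowly. It is one ring of five atoms, and walking round it gives C7, O4, O1, O9 and C2, with C2 bonded back to C7. The three oxygens stand in an unbroken row: O1 is bonded to both O4 and O9, O4 is bonded to C7, and O9 is bonded to C2. C7 carries no hydrogen; its four neighbours are O4, C2, the methyl carbon and the methylene carbon of the methoxymethyl group. The ether oxygen of that group stands one carbon away from C7, outside the ring. No atom of the ring carries a formal charge.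

Next, read the change bond by bond. C7-C2 breaks. O1-O9 breaks. These two cuts divide the ring into a fragment of two atoms, C2 and O9, and a fragment of three atoms, C7, O4 and O1. No new bond forms between atoms that were apart. C7-O4 rises to a double bond, and O9-C2 rises to a double bond.

One molecule thus gives two. The two-atom fragment is the carbonyl compound `[CH2:2]=[O:9]`, in which C2 is a carbonyl carbon with its two hydrogens and O9 is a terminal oxygen. The three-atom fragment is the carbonyl oxide `COC/[C:7](C)=[O+:4]\[O-:1]`, in which C7 is doubly bonded to O4 and has lost its stereocentre, O4 bears a formal positive charge, and O1, now terminal, bears a formal negative charge.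

Both barriers count from the reactant at its lowest located minimum, at B3LYP-D3(BJ)/def2-SVP, with geometries and harmonic frequencies of that level, as an ideal gas at 298.15 K and 1 atm; in this class one molecule passes through the saddle point. The Gibbs free energy of activation is the electronic barrier plus the changes in zero-point energy and thermal enthalpy, plus the entropy term, which is minus the temperature times the change in entropy. In electronic energy 15.5 kcal/mol, in free energy 13.3 kcal/mol: this reaction's correction comes to -2.2 kcal/mol. The entropy term alone comes to -0.4 kcal/mol: a single molecule keeps its translation and nearly all its rotation on the way to the saddle point. Over 32 counted reactions of the class: a median of -2.1 kcal/mol, -2.5 kcal/mol to -1.6 kcal/mol for four in five; here it lies inside that range. Taking 2.1 kcal/mol off the electronic barrier of each of these reactions gave the one in free energy to within 0.5 kcal/mol in at least four cases in five: the margin to keep. For this reaction the median correction gives 13.4 kcal/mol, the computed barrier 13.3 kcal/mol: a gap of 0.1 kcal/mol, inside the margin.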